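`C=C/[CH:9]=[N+:8](/C)[O-:7].C[N:4]=[CH2:6]`

The bonds to be made and broken among C9, N8, O7, N4 and C6 are read from the drawn reaction, `C=C/[CH:9]=[N+:8](/C)[O-:7].C[N:4]=[CH2:6]>>C=C[C@@H:9]1[N:8](C)[O:7][N:4](C)[CH2:6]1`. The step drawn here, read from left to right, is a 1,3-dipolar cycloaddition of a nitrone to an imine. This way round is one of two ways in which these two partners could add; calculation alone does not settle which way such partners take in an experiment. In the nitrone, C9 carries a hydrogen and a vinyl group and is doubly bonded to N8. N8 bears a methyl group and a formal positive charge, and O7, singly bonded to N8, bears the formal negative charge. The imine has a methylene end, C6, doubly bonded to N4, and N4 bears a methyl group. On the product side, C9-C6 is a new bond between two carbons, and O7-N4 is a new bond between oxygen and nitrogen. C9-N8 drops to a single bond, and C6-N4 drops to a single bond. The product is one neutral molecule with a ring of five atoms, in which O7 stands between N8 and N4. C9 is drawn there with a defined configuration. Both levels are run on one set of geometries, from B3LYP-D3(BJ)/def2-SVP; electronic energies in the gas phase are used throughout; a reaction energy is the difference between the separate, relaxed molecules of the two sides. This step's reaction energy is 14.1 kcal/mol at B3LYP/def2-SVP and 8.4 kcal/mol at B3LYP-D3(BJ)/def2-SVP: a shift of -5.7 kcal/mol. For this class (73 counted steps), the shift has a median of -7.5 kcal/mol, eight of ten from -8.5 kcal/mol to -6.2 kcal/mol; not among those counted, this step lies over that span. For a further step of this class, the reaction energy at B3LYP-D3(BJ)/def2-SVP is estimated as the one at B3LYP/def2-SVP less 7.5 kcal/mol, with a margin of 1.3 kcal/mol (how far the span above reaches from its median); the margin is on the shift between the two levels alone, not on how accurate either level is. On this step: 14.1 kcal/mol less 7.5 kcal/mol gives 6.6 kcal/mol; the calculation at B3LYP-D3(BJ)/def2-SVP has 8.4 kcal/mol; 1.8 kcal/mol apart, outside the margin.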